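`C[CH2:5][C@@H:3](N)[CH:1]=O`

Look at the ring of four reacting atoms that the saddle point of this step holds: C1, C3, C5 and H5. Where do they sit in the starting molecule? In `C[CH2:5][C@@H:3](N)[CH:1]=O`, C1 is the carbon of the aldehyde group, C3 is the carbon that bears the amino group, C5 is the methylene carbon next to it, and H5 is a hydrogen on C5.

What has to happen? Read it off the products, `C/[CH:5]=[CH:3]/N` and `O=[CH2:1]`. C3-C1 breaks, and the aldehyde carbon leaves the chain. C5-H5 breaks, and C1-H5 forms, so the hydrogen ends up on the departing carbon. C3-C5 rises to a double bond. One molecule has become two, all within one step: `C[CH2:5][C@@H:3](N)[CH:1]=O>>C/[CH:5]=[CH:3]/N.O=[CH2:1]`.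

Now to the energies, and you need the convention before any of them: barriers are counted from the minimum at the reactant end of the path; unless something else is named they are given in electronic energy, in the gas phase, at B3LYP-D3(BJ)/def2-SVP. That is the level at which the saddle point and the minima on both sides of it were optimised. Every other level you will meet below is a single point on those structures.

Here are the questions to carry with you. How much of the barrier is owed to the dispersion term? What does each of the two other levels do to it? And how high is the barrier in the end?

Take the dispersion term at the start. In the calculation, at B3LYP-D3(BJ)/def2-SVP, in electronic energy, the D3(BJ) dispersion term moves the barrier, counted from the minimum at the reactant end of the path, by 0.1 kcal/mol, which counts as about the same.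

Then change the level itself. Going from B3LYP-D3(BJ)/def2-SVP to M06-2X/def2-TZVP//B3LYP-D3(BJ)/def2-SVP, in electronic energy in the gas phase, moves the barrier, counted from the minimum at the reactant end of the path, by 0.7 kcal/mol, which counts as about the same.

And the remaining level? Going from B3LYP-D3(BJ)/def2-SVP to ωB97M-V/def2-TZVP//B3LYP-D3(BJ)/def2-SVP, in electronic energy in the gas phase, raises the barrier, counted from the minimum at the reactant end of the path, by 1.4 kcal/mol.

With the shifts in hand, you can read the barriers themselves in that order of levels: keeping the structures of the saddle point and of the minima on both sides as B3LYP-D3(BJ)/def2-SVP gave them, the barrier in electronic energy above the minimum at the reactant end of the path in the gas phase is 70.4 kcal/mol at B3LYP-D3(BJ)/def2-SVP, 70.3 kcal/mol at B3LYP/def2-SVP, 71.1 kcal/mol at M06-2X/def2-TZVP and 71.8 kcal/mol at ωB97M-V/def2-TZVP.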